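Which bonds have to be made and broken, named by atom label, in `C[NH:9][CH3:4].CC(N)[CH:8]=[CH2:6]>>C[N:9]=[CH2:4].CC(N)[CH2:8][CH3:6]`? What changes in this step is this: two carbon-hydrogen bonds form, a carbon-hydrogen bond breaks, a hydrogen-nitrogen bond breaks, a carbon-nitrogen single bond becomes a double bond and a carbon-carbon double bond becomes a single bond; the class of this step holds steps that start from two molecules, taken from a public data set and computed anew, that share one pattern of such changes with it. Of a structure only the changing bonds, and which of them have an atom in common, decide on membership; 10 non-hydrogen atoms is the largest member's size.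

C6-H4 and C8-H9 form, and C4-H4 and N9-H9 break. Both transferred hydrogens, H4 and H9, start on `C[NH:9][CH3:4]`, dimethylamine, a secondary amine. H9 is the hydrogen on N9, which also bears two methyl groups; one of these has C4 as its carbon, and H4 is one of the three hydrogens on C4. The other molecule, `[CH2:6]=[CH:8]C(C)N`, is an alkene with a primary amino group on the allylic carbon. Its C6 is the terminal methylene end of the double bond, with two hydrogens. C8 is the inner alkene carbon, with one hydrogen, and is joined to the carbon that bears the amino group and a methyl group. At the saddle point the reacting atoms C4, H4, C6, C8, H9 and N9 form a ring of six atoms. C4-N9 rises to a double bond, which gives the imine `[CH2:4]=[N:9]C` with C4 as its methylene end; C8-C6 drops to a single bond, which gives the saturated amine `[CH3:6][CH2:8]C(C)N`, where C6 is a methyl carbon and C8 a methylene carbon.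

The geometries come from B3LYP-D3(BJ)/def2-SVP; the barriers, electronic energies in the gas phase, count from the separated molecules. +9.8 kcal/mol: by so much this step's barrier moves from B3LYP-D3(BJ)/def2-SVP, 34.1 kcal/mol, to ωB97M-V/def2-TZVP, 43.9 kcal/mol. Of its class 62 steps are computed alike: for them that move has a median of +10.6 kcal/mol, and eight of ten lie between +9.3 kcal/mol and +12.2 kcal/mol: this step lies inside that span. For a next step computed alike expect the barrier at ωB97M-V/def2-TZVP within 1.6 kcal/mol of its barrier at B3LYP-D3(BJ)/def2-SVP plus the class's median: eight of ten or more of the counted steps lay inside. With nothing added this step's barriers at B3LYP-D3(BJ)/def2-SVP and at ωB97M-V/def2-TZVP lie 9.8 kcal/mol apart; with the median added the sum reads 44.7 kcal/mol and misses by 0.8 kcal/mol: within the allowance. The 62 steps counted include this step.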